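Start with the rings. A five-membered ring with oxygen and nitrogen side by side bears two methyl groups, and a sulfonamide link joins it to a naphthalene, two six-membered rings sharing one edge. Here is the molecule: `c1c2c([c:2]([NH:1][C:5]([CH3:4])=[O:3])[cH:6]cc2)cc(S(=O)(Nc2c(C)c(no2)C)=O)c1`.

Find C2 on the naphthalene, beside C6 and a ring-fusion carbon. C2 holds N1, and N1 holds H1 and the acetyl carbon C5, which bears O3 and the methyl carbon C4. The sulfonamide and the far ring sit away from this part. What happens here is a rotation around the carbon-nitrogen bond of an N-aryl amide. As C5-N1 turns, O3 and C4 ride on C5, while H1 and C2 ride on N1. Everything I tell you about this turn rests on one calculation. A neural network potential named OrbMol v2 produced energies and coordinates.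

What does the drawing leave open? First, which group faces O3 at each end? Before the turn C2 stands on the side of O3, and after the turn H1 does. How do the groups on N1 stand at the top of the path? At the transition state both groups on N1 lean toward O3, one on each face of the carbonyl plane. The torsion angle O3-C5-N1-H1 reads 74° at the saddle point, against about 180° before the turn and about 5° after the turn. The dihedral angle O3-C5-N1-C2 reads -61° at the saddle, against about 0° before the turn and about 180° after the turn.

What happens along the axis itself? At the saddle point C5-N1 reads 1.45 Å; it is 1.38 Å before the turn and 1.38 Å after the turn. Does N1 stay in one plane? The total of the bond angles around N1 reads about 345° in the transition structure, against 360° before the turn and 360° after the turn. And the bonds from C5 to its other neighbours? C5-O3 is 1.21 Å before the turn, 1.20 Å in the transition structure and 1.21 Å after the turn. C5-C4 runs from 1.51 Å before the turn to 1.50 Å at the saddle point and to 1.51 Å after the turn. Does the naphthalene hold still against N1? A turn about N1-C2 comes with the motion. The departure from flat about N1-C2 reads about 20° in the transition structure, against about 20° before the turn and about 60° after the turn.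

The potential aims to copy ωB97M-V in def2-TZVPD. Now, what does the turn cost you? The scale is gas-phase electronic energy, from the starting minimum. You pay a 15.2 kcal/mol barrier. The path was traced from one starting conformer. You also pay 13.4 kcal/mol for the reverse step. Just one of the two ways over the top was followed. Counted from the start, the final form is 1.8 kcal/mol higher.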